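On seeing the structures, the forecaster thought of an allyl group handed from the imine carbon to the alkyne through a cyclic array of six atoms. The structures themselves are `[H]/N=[C:8](\C)[CH2:5]/[CH:6]=[CH:1]/C` and `[CH:2]#[CH:7]` on one side and `[H]/N=[C:8](C)/[CH:2]=[CH:7]\[CH:1](C)[CH:6]=[CH2:5]` on the other. Between the drawn pictures, C8-C2 forms, C1-C7 forms and C8-C5 breaks. The reacting atoms make a ring of six at the saddle point.

What would one need to know to name a barrier? The forecaster reasoned that an ordinary carbon-carbon single bond has to be given up to an alkyne with no polar push or pull, so the barrier should be high. The forecaster argued that the imine group and the two methyl groups would help only slightly. It reasoned that bending the alkyne carbons would add to the cost.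

Where would the transition state lie? The forecaster expected a product below the reactants, yet it concluded that the transition state would be central and roughly synchronous. The two new bonds were expected at similar partial-bond distances. The forecaster thought C8-C2 would be the longer of the two because C8 carries more substituents.

How long are the three bonds at the saddle point? The calculation gives C8-C2 at 2.05 Å and C1-C7 at 1.93 Å and C8-C5 at 1.64 Å at the transition state. On the two new bonds, C8-C2 at the transition state, 2.05 Å, is longer than C1-C7, 1.93 Å.

Lengths alone do not say how far a bond has changed, and a scale is needed: by bond order is meant the Wiberg bond order in the IAO basis, by charge the IAO charge, at B3LYP-D3(BJ)/def2-SVP on the data set's geometries. On the bond from the imine carbon to the alkyne, C8-C2 has made 41% of its change in bond order at the transition state. On the bond from the alkene carbon to the alkyne, C1-C7 has made 50% of its change in bond order. On the bond that is given up, C8-C5 has made 17% of its change in bond order. The calculation adds that C8-C2 is further along than C8-C5 at the transition state, and that at the transition state, C8-C5 is less advanced than C1-C7. With the breaking bond lagging in this way, the transition state is less synchronous than the forecaster expected. As an average, the three forming and breaking bonds have made 36% of their change in bond order on average at the transition state. What of the bonds that only change in order? The calculation gives C7-C2 with a bond order of 2.35, C1-C6 with a bond order of 1.43 and C6-C5 with a bond order of 1.16.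

How high is the saddle point? An energy needs a convention: barriers are counted from the separate reactants, each as the data set optimised it on its own; unless something else is named they are given in electronic energy, in the gas phase, at B3LYP-D3/TZVP. The RGD1 data set reports no path followed from this saddle point at a DFT level; it assigned the saddle point to this reaction with a trained classifier; the energies, at B3LYP-D3/TZVP, are the set's own, and the bond orders and charges are ours, at B3LYP-D3(BJ)/def2-SVP on the set's geometries. The calculation gives a barrier in electronic energy at B3LYP-D3/TZVP in the gas phase (above the separate reactants, each as the data set optimised it on its own) that comes to 54.6 kcal/mol. For the two sides it gives a reaction energy in electronic energy at B3LYP-D3/TZVP in the gas phase (between the molecules of the two sides, each as the data set optimised it on its own) that comes to -37.3 kcal/mol. For the way back it gives a reverse barrier in electronic energy at B3LYP-D3/TZVP in the gas phase (above the product as the data set optimised it on its own) that comes to 91.9 kcal/mol.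

Now the verdicts, item by item. On the barrier: the blind forecast of 43.0 kcal/mol for the barrier in electronic energy at B3LYP-D3/TZVP in the gas phase (above the separate reactants, each as the data set optimised it on its own) was 11.6 kcal/mol too low. On the bond at the imine carbon: the blind forecast of 2.28 Å for C8-C2 at the transition state was 0.23 Å too long. On the bond at the alkene carbon: the forecast of 2.20 Å for C1-C7 was 0.27 Å too long. On the position of the saddle point: the blind forecast that the transition state would be central does not hold: the transition state is early.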